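`O=C[C@H:1]([C:8]#[CH:6])[O:3][CH:9]=[CH2:5]`

A: The ring of reacting atoms at the saddle point has six members, C1, O3, C9, C5, C6 and C8, and the reaction as drawn is `O=C[C@H:1]([C:8]#[CH:6])[O:3][CH:9]=[CH2:5]>>O=C[CH:1]=[C:8]=[CH:6][CH2:5][CH:9]=[O:3]`.

B: Walk me along the reactant, `[CH:6]#[C:8][C@@H:1](C=O)[O:3][CH:9]=[CH2:5]`. What is on C1?

A: C1 carries a hydrogen, the formyl group, O3 and the alkyne carbon C8. O3 links C1 to the vinyl group through C9, and C5 is the methylene end of that vinyl group. On the other side, C8 is triply bonded to C6, the terminal alkyne carbon.

B: So C5 and C6 are the two ends of one chain of six atoms. Do they bond to each other?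

A: Yes. C5-C6 forms, and O3-C1 breaks in the same step.

B: What happens to the bonds between them?

A: C9-O3 rises to a double bond and C5-C9 drops to a single bond, so C9 and O3 end up as a new formyl group. C1-C8 rises to a double bond and the triple bond C8-C6 becomes a double bond, so C1, C8 and C6 end up as an allene.

B: Then the product is `O=C[CH:1]=[C:8]=[CH:6][CH2:5][CH:9]=[O:3]`, with a formyl group on C1 and C5 as a methylene between C6 and the new formyl group.

A: That is the structure. The old formyl group stays on C1, untouched, and C1 and C6 each keep their hydrogen.

B: One bond made, one bond broken. How high is the barrier?

A: Each number in a solvent rests on single points at the gas-phase geometries, in electronic energy at B3LYP-D3(BJ)/def2-SVP, and is set against the gas phase; the barrier is counted from the minimum at the reactant end of the path; up to 0.5 kcal/mol counts as about the same. The calculation gives this step a barrier of 25.9 kcal/mol in the gas phase.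

B: In the conductor-like model acetonitrile lowers the barrier by 0.3 kcal/mol and toluene lowers it by 0.1 kcal/mol: both count as about the same as in the gas phase. In SMD acetonitrile lowers the barrier by 0.6 kcal/mol and toluene lowers it by 0.8 kcal/mol.

A: The two continuum models part most for toluene: SMD gives a barrier 0.7 kcal/mol lower than the conductor-like model.

B: Charges are IAO charges. The labelled atoms as drawn are C1, the carbon bearing the formyl group, O3, the ether oxygen, C9 and C5, the vinyl carbons, and C8 and C6, the alkyne carbons; at them C5-C6 forms, O3-C1 breaks, C9-O3 and C1-C8 rise to double bonds, C5-C9 drops to a single bond, and C8-C6 goes from triple to double.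

A: Signs aside, the labelled atoms bear about as much charge at the transition state as at the reactant end of the path. Of every 100 steps computed alike whose labelled atoms bear about as much charge, signs aside, at the transition state, acetonitrile in the conductor-like model lowers the barrier in 55, leaves it about the same in 33 and raises it in 12: this step is one of the 33 with about the same barrier; in SMD acetonitrile lowers this step's barrier.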